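I start where the forecaster started, with the drawing alone: `C[C:9](C1CCC1)=[O+:4][BH3-:7]>>C[C@H:9](C1CCC1)[O:4][BH2:7]`. The forecaster thought at once of a boron already sitting on the carbonyl oxygen.

The step drawn here, read from left to right, is a hydride shift from boron to carbon in the Lewis adduct of a borane and a carbonyl compound.

Now I read the atoms myself. O4 carries the formal plus charge. B7 carries the formal minus charge and three hydrogens, H7 among them. C9 bears a methyl group and a cyclobutyl ring. That ring has four carbons. O4 is bonded to both C9 and B7. H7-C9 forms. B7-H7 breaks. C9-O4 drops to a single bond. In the product both formal charges are gone, boron keeps two hydrogens, and C9 carries four different groups.

Next, the height of the climb. The forecaster reasoned that the transfer would relieve the charge separation of the adduct. The step should then run strongly downhill. That driving force should keep the barrier down. The forecaster argued that the methyl and cyclobutyl groups would work against the step. It reasoned that both were electron-releasing alkyl groups, which would leave the carbonyl carbon less electrophilic than in an aldehyde adduct. The forecaster concluded that the barrier should lie somewhat above that of a bare formaldehyde adduct.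

Then the geometry. The forecaster pictured a stretched boron-hydrogen bond beside a carbon-hydrogen bond that would still be long. The hydride should stand roughly midway, somewhat closer to boron. The forecaster assumed a definite figure for each of the two distances. It concluded that the transition state would be central.

Now I turn to the calculation, one item at a time, and I begin with the climb. I fix the convention here: unless something else is named, an energy here is an electronic energy at B3LYP-D3(BJ)/def2-TZVP on geometries from B3LYP-D3(BJ)/def2-SVP in the gas phase, and a barrier is counted from the minimum at the reactant end of the path. The calculation finds a barrier of 15.1 kcal/mol in electronic energy above the minimum at the reactant end of the path at B3LYP-D3(BJ)/def2-TZVP//B3LYP-D3(BJ)/def2-SVP in the gas phase. The blind forecast of 14.0 kcal/mol for the barrier in electronic energy above the minimum at the reactant end of the path at B3LYP-D3(BJ)/def2-TZVP//B3LYP-D3(BJ)/def2-SVP in the gas phase lies 1.1 kcal/mol under the calculated value and counts as a hit.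

For the whole step, the computed path has a reaction energy of -30.4 kcal/mol in electronic energy between the minima at the two ends of the path at B3LYP-D3(BJ)/def2-TZVP//B3LYP-D3(BJ)/def2-SVP in the gas phase. The path has a single stage.

I go to the distances and take the breaking bond. The calculation has B7-H7 at 1.23 Å at the reactant end of the path. The saddle point has B7-H7 at 1.24 Å at the transition state. The forecast of 1.33 Å for B7-H7 is 0.09 Å longer than the calculated value and counts as a hit.

I move across to the carbon side. The product has H7-C9 at 1.11 Å at the product end of the path. The computed saddle point shows H7-C9 at 2.16 Å at the transition state. The forecast of 1.45 Å for H7-C9 is 0.71 Å shorter than the calculated value.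

I want a second measure of these bonds, and then the atoms. Charges are IAO charges and bond orders are Wiberg bond orders in the IAO basis, at B3LYP-D3(BJ)/def2-SVP. The saddle point carries B7-H7 with a bond order of 0.91 at the transition state and H7-C9 with a bond order of 0.04. Around the oxygen I note C9-O4 with a bond order of 1.49 and B7-O4 with a bond order of 0.50.

I set the charges side by side, atom by atom. At the carbon I note a charge of 0.41 e on C9 at the reactant end of the path and a charge of 0.46 e on C9 at the transition state. At the boron I note a charge of -0.27 e on B7 at the reactant end of the path and a charge of -0.20 e on B7 at the transition state.

One question is left for me. How far have the two bonds come at the saddle point? B7-H7 has made 5% of its change in bond order. H7-C9 has made 2% of its change in bond order. On average the two forming and breaking bonds stand at 4% of their change in bond order. B7-H7 and H7-C9 are about equally far along at the transition state. The blind forecast that the transition state would be central does not hold: this is an early transition state.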